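What could the forecaster see? Only the drawn structures, the list of bonds that change, and the question asked. It saw no energy, no length, no bond order. I start from the same place.

The open chain is `C/[N:9]=[C:1](C)/[C:2](C)=[CH:4]/N`. N9 carries a methyl group and is doubly bonded to C1. C1 is singly bonded to C2, and each of the two carries a methyl group. C2 is doubly bonded to C4, and C4 carries the amino group. The product is `C[N:9]1[C:1](C)=[C:2](C)[C@@H:4]1N`, a ring of four atoms. So the ends of the chain must meet: C4-N9 forms. Inside the chain the double bonds shift. C1-N9 drops to a single bond. C2-C4 drops to a single bond. C1-C2 rises to a double bond. I commit to that bookkeeping and move on.

Now the forecast. The forecaster reasoned that the two ends would rotate toward each other while the double bonds shift. It expected the small ring to be costly, so that the step should run against the energy. The forecaster inferred that the transition state should therefore lie late. The forecaster thought that the amino group on C4 should push electrons toward the imine end, and that this push should trim the barrier. It expected a closure of this kind to remain expensive even with that help. For C4-N9 the forecaster expected a rather short distance at the transition state, because it pictured nitrogen as a small atom and the transition state as late.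

Next, the calculation. On the course of the path, the path runs in one stage. I look at the saddle point, where the reacting atoms form a ring of four atoms. The calculation gives a C4-N9 distance of 2.03 Å at the transition state. At the other side of the path it gives a C4-N9 distance of 1.52 Å at the product end of the path.

How far have the bonds gone? One convention is needed here: the bond orders are of Wiberg's kind, in the IAO basis and the charges are IAO charges, at B3LYP-D3(BJ)/def2-SVP. The calculation gives a bond order of 0.47 for C4-N9 at the transition state, and C4-N9 has covered 48% of the way to its product bond order. Around the chain it gives a bond order of 1.15 for C2-C4, a bond order of 1.49 for C1-C2 and a bond order of 1.35 for C1-N9.

What about the charges at the two ends? For C4 the calculation gives a charge of 0.00 e on C4 at the reactant end of the path and a charge of 0.10 e on C4 at the transition state. For N9 it gives a charge of -0.34 e on N9 at the reactant end of the path and a charge of -0.35 e on N9 at the transition state.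

Now I need energies, and with them a convention: barriers are counted from the minimum at the reactant end of the path; unless something else is named they are given in electronic energy, in the gas phase, at ωB97M-V/def2-TZVP//B3LYP-D3(BJ)/def2-SVP. The calculation gives a barrier of 31.7 kcal/mol in electronic energy above the minimum at the reactant end of the path at ωB97M-V/def2-TZVP//B3LYP-D3(BJ)/def2-SVP in the gas phase. For the step as a whole it gives a reaction energy of 11.7 kcal/mol in electronic energy between the minima at the two ends of the path at ωB97M-V/def2-TZVP//B3LYP-D3(BJ)/def2-SVP in the gas phase.

The verdicts, guess by guess. On the new bond: the blind forecast of 2.00 Å for C4-N9 at the transition state came out 0.03 Å too short, which counts as a hit. On where the saddle point lies: the blind forecast that the transition state would be late does not hold: the transition state is central. On the height: the blind forecast of 38.0 kcal/mol for the barrier in electronic energy above the minimum at the reactant end of the path at ωB97M-V/def2-TZVP//B3LYP-D3(BJ)/def2-SVP in the gas phase came out 6.3 kcal/mol too high.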